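Let us start at the board with the ring of six atoms in which the bonds change, and write it out for the 4-fluorophenyl member: `O=C[C:8]([CH:4]=[CH2:9])=[CH2:7].Fc1ccc(C[CH:1]=[O:5])cc1>>O=C[C:8]1=[CH:4][CH2:9][C@@H:1](Cc2ccc(F)cc2)[O:5][CH2:7]1`. Going round the ring we meet C1, O5, C7, C8, C4 and C9. One molecule is the diene `[CH2:9]=[CH:4][C:8](=[CH2:7])C=O`, with a formyl group on C8 and with C7 and C9 as its two methylene ends. The other is the aldehyde `[O:5]=[CH:1]Cc1ccc(F)cc1`, with C1 as its carbonyl carbon and O5 as its oxygen. Two bonds form: C9-C1 and C7-O5. C1-O5 drops to a single bond, C9-C4 and C8-C7 each drop to a single bond, and C4-C8 rises to a double bond. The ring that closes is the one we see in `O=CC1=CC[C@@H](Cc2ccc(F)cc2)OC1`.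

Now we make one change. The 4-fluorophenyl group goes, a dimethylcarbamoyl group takes its place, and the aldehyde becomes `CN(C)C(=O)C[CH:1]=[O:5]`. The diene stays as it is. Where does the change sit? The group stands on a methylene, and that methylene stands on C1. So the group is attached to no atom of the ring, and one atom lies between it and the reacting carbon.

That leaves us with some open questions. What happens to the barrier? How far has each new bond come at the transition state? What charge sits on the reacting atoms? Where does the step end?

What follows is electronic energy at ωB97M-V/def2-TZVP on geometries from B3LYP-D3(BJ)/def2-SVP in the gas phase, with each barrier counted from the separated molecules, wherever nothing else is named. The members are compared by their exo transition states, and the endo ones are left out. In the calculation, going from the dimethylcarbamoyl member to the 4-fluorophenyl member raises the barrier in electronic energy above the separated molecules at ωB97M-V/def2-TZVP//B3LYP-D3(BJ)/def2-SVP in the gas phase by 1.2 kcal/mol, from 19.7 kcal/mol to 20.9 kcal/mol.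

Now we look at each transition state. The charges are IAO charges and the bond orders are of Wiberg's kind, in the IAO basis, at B3LYP-D3(BJ)/def2-SVP. Placing each saddle point on its path, the calculation finds that the transition state is central in both members.

The methylene that carries the group stands on C1. We ask about C9-C1, then about C7-O5. How do these two bonds stand against each other? Taking the pair in turn, at the transition state of the 4-fluorophenyl member, C9-C1 and C7-O5 are about equally far along. And when we set the members next to each other, bond by bond and atom by atom? Here the two members are about the same in the share of its change in bond order that C9-C1 has made, the share of its change in bond order that C7-O5 has made, the charge on C9, the charge on C7, the charge on C1 and the charge on O5, all at the transition state.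

The second product is `CN(C)C(=O)C[C@H]1CC=C(C=O)CO1`. For the end of the step, the reaction energy in electronic energy between the separate, relaxed molecules of the two sides at ωB97M-V/def2-TZVP//B3LYP-D3(BJ)/def2-SVP in the gas phase for the dimethylcarbamoyl member, -33.2 kcal/mol, and that for the 4-fluorophenyl member, -32.4 kcal/mol, are about the same.

A final line goes on the board: the barrier in electronic energy above the separated molecules at B3LYP-D3(BJ)/def2-SVP in the gas phase for the 4-fluorophenyl member, 14.9 kcal/mol, is higher than that for the dimethylcarbamoyl member, 13.4 kcal/mol.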